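`O=[S@:4]1[CH2:3][CH:8]=[CH:2][C@H:1](Cc2ccccc2)[O:7]1>>O=[S:4]=[O:7].c1ccc(C/[CH:1]=[CH:2]/[CH:8]=[CH2:3])cc1`

`O=[N+]([O-])c1cccc([C@H:1]2[CH:2]=[CH:8][CH2:3][S@:4](=O)[O:7]2)c1>>O=[N+]([O-])c1cccc(/[CH:1]=[CH:2]/[CH:8]=[CH2:3])c1.O=[S:4]=[O:7]`

The two reactions shown share their class: either one, taken from left to right as drawn, is a retro-hetero-Diels-Alder loss of sulfur dioxide from a sultine to a diene.

The two structures differ in one group: C1 of the benzyl member bears a benzyl group, and C1 of the 3-nitrophenyl member bears a 3-nitrophenyl group. In the benzyl member a methylene stands between C1 and the phenyl ring; in the 3-nitrophenyl member the ring of the group is bonded straight to C1, with the nitro group meta to that bond. On the left-hand side of each reaction stands one molecule, a six-membered ring made up of C1, C2, C8, C3, S4 and O7. C2 and C8 share the double bond of that ring, C3 is a methylene, and S4 carries an oxygen outside the ring. On the right-hand side stand two molecules: sulfur dioxide, made of S4, O7 and that outer oxygen, and an open-chain diene running C1, C2, C8, C3. The bond changes are the same in both members. C3-S4 breaks and C1-O7 breaks. C2-C1 rises to a double bond, C3-C8 rises to a double bond, O7-S4 rises to a double bond, and C8-C2 drops to a single bond. The changed group stands directly on C1, an atom whose bonds change, on both sides: on the left C1 also holds O7, and on the right C1 is one end of the diene.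

The structures of reactants and products were optimised once, in the gas phase, and both media use them; one definition serves both members: right-hand side less left-hand side, taken between the separate, relaxed molecules of the two sides; the level B3LYP-D3(BJ)/def2-SVP and electronic energy are common to the four reaction energies; lower means more negative or less positive, and a lower member is named only where the two differ by more than 1.0 kcal/mol. The reaction energies in the gas phase are 16.4 kcal/mol (the benzyl member) and 9.3 kcal/mol (the 3-nitrophenyl member); the 3-nitrophenyl member's reaction energy is the lower of the two, by 7.1 kcal/mol. The benzyl member has a reaction energy of 16.7 kcal/mol in a conductor-like polarizable continuum model of toluene, the 3-nitrophenyl member one of 9.6 kcal/mol: the 3-nitrophenyl member is lower in reaction energy by 7.1 kcal/mol. Subtracting the benzyl member's reaction energy from the 3-nitrophenyl member's gives the energy of a formal exchange: the 3-nitrophenyl member's reaction forwards, the benzyl member's backwards. The shifts from the gas phase to the conductor-like model of toluene are +0.3 kcal/mol (the benzyl member) and +0.3 kcal/mol (the 3-nitrophenyl member); the difference is -7.1 kcal/mol both times: unchanged to the tenth. From 221 reactions of this class 240 pairs were formed and counted: 0.2 kcal/mol is the median size of a difference's change, 0.3 kcal/mol that of a reaction energy's shift; in eight pairs out of ten the change is 0.4 kcal/mol or less; for the 132 pairs that can be ranked in the gas phase, the ranking in the conductor-like model of toluene is the same in 125, reversed in none and too close to call in 7; that count includes this pair. In the case of one more pair from this class, the difference in the gas phase is kept as the estimate in the conductor-like model of toluene, with 0.4 kcal/mol either way covering eight cases out of ten; the ranking is kept in 125 of 132 ranked pairs; for a single reaction energy the median shift is 0.3 kcal/mol, above the difference's 0.2 kcal/mol yet under two times that; the counts compare one setting with the other and give no verdict on the continuum model. The rule holds exactly here: the difference is the same to the tenth at both settings; in the gas phase as in the conductor-like model of toluene, the lower reaction energy belongs to the 3-nitrophenyl member.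

How often such an estimate holds was counted on some computed cases of the class; for further cases it may hold less often.

The def2-SVP basis is too small for the bonds of oxidised sulfur. B3LYP-D3(BJ)/def2-SVP puts the gas-phase reaction energies too high: on the same geometries ωB97M-V/def2-TZVP gives +10.3 kcal/mol for the benzyl member and +6.1 kcal/mol for the 3-nitrophenyl member.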